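How far does the barrier of this step shift between two kinds of calculation, and what should I allow for on the next step of its class?

Start with the drawing, which shows the whole reaction with its labels: `CCOC(=O)/[CH:7]=[CH:6]/[CH:5]=[CH:4]/COC[CH:3]=[CH2:8]>>CCOC(=O)[C@@H:7]1[CH2:8][C@@H:3]2COC[C@@H:4]2[CH:5]=[CH:6]1`. As drawn, from left to right, this step is an intramolecular Diels-Alder reaction.

Now look at the groups around the reacting atoms. The reactant is one open chain, and the ethyl ester group stands at one end of it, with its carbonyl carbon bonded directly to C7. C7 is doubly bonded to C6, C6 is singly bonded to C5, and C5 is doubly bonded to C4. These four carbons are the diene, and each bears one hydrogen. C4 is also bonded to a methylene group, which is bonded to the ether oxygen. A second methylene group joins that oxygen to C3. C3 is doubly bonded to C8, and C8 is a methylene end with no further group. So a tether of three atoms links C4 to C3, and the chain carries its own second alkene.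

Two bonds form in this step. C4-C3 forms between the tethered end of the diene and the tethered carbon of the alkene. C7-C8 forms between the ester-bearing end of the diene and the methylene end. C4-C5 drops to a single bond, C6-C7 drops to a single bond and C3-C8 drops to a single bond, while C5-C6 rises to a double bond.

The product has two new rings that share C3 and C4. One is a six-membered carbon ring holding the C5-C6 double bond, with the ester group on C7. The other is a five-membered ring holding the ether oxygen.

Both barriers are electronic energies in the gas phase, counted from the reactant at its lowest located minimum, on geometries from B3LYP-D3(BJ)/def2-SVP. 24.8 kcal/mol at M06-2X/def2-TZVP, 24.8 kcal/mol at ωB97M-V/def2-TZVP: this step's barrier moves by 0.0 kcal/mol between the two. That move has a median of +0.2 kcal/mol in its class (329 steps computed alike) and runs from -0.2 kcal/mol to +0.7 kcal/mol in eight of ten: this step lies inside that span. Between M06-2X/def2-TZVP and ωB97M-V/def2-TZVP the class's median move is small, +0.2 kcal/mol: on a next step of this class computed alike it is the allowance that counts: 0.5 kcal/mol around the barrier at M06-2X/def2-TZVP with the median added, as in eight of ten or more of these steps. For this step too the sum came within the allowance: 25.0 kcal/mol, 0.2 kcal/mol from its barrier at ωB97M-V/def2-TZVP.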